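Notes to self, starting from the drawing: `CO[C:6]([CH-:1][N+:4](C)=[CH2:3])=[C:10](C)[CH3:5]>>CO/[C:6](=[CH:1]/[N:4](C)[CH3:3])[C:10](C)=[CH2:5]`. On the left, N4 carries a methyl group and is double-bonded to the methylene carbon C3, with a formal positive charge on N4. Its other neighbour is C1, a carbon with one hydrogen and a formal negative charge. C1 is joined to C6, which carries a methoxy group and is double-bonded to C10. C10 carries two methyl groups; one of them is C5, and H5 is a hydrogen on C5. Counting along the chain from C5 gives C10, C6, C1, N4 and C3, so H5 has to get from one end of a chain of six atoms to the other.

As drawn, from left to right, this step is a [1,6] shift of hydrogen from a methyl group, cis to the dipole on the far carbon of the vinyl group, to the methylene end of a vinyl azomethine ylide, giving an N-methyl-1-aminodiene.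

Reading the two sides against each other, H5-C5 breaks and H5-C3 forms. C5-C10 rises to a double bond, and so does C6-C1. C10-C6 drops to a single bond, and so does N4-C3. On the right, C3 is a methyl group on N4, and the formal charges are gone.

The saddle point and the minima on both sides were optimised at B3LYP-D3(BJ)/def2-SVP in the gas phase, and every other level here is a single point on those geometries. Two questions to keep open: how high is the barrier at each level, and how far does each value lie from the one at the geometry's own level?

Energies are given in electronic energy at B3LYP-D3(BJ)/def2-SVP in the gas phase and a barrier is counted from the reactant at its lowest located minimum, unless something else is named. The reference for this step is a 7.8 kcal/mol barrier at B3LYP-D3(BJ)/def2-SVP in the gas phase, in electronic energy, above the reactant at its lowest located minimum. The single points open with an 8.7 kcal/mol barrier at B3LYP/6-31G(d)//B3LYP-D3(BJ)/def2-SVP in the gas phase, in electronic energy, above the reactant at its lowest located minimum. Next comes an 8.5 kcal/mol barrier at B3LYP/def2-SVP//B3LYP-D3(BJ)/def2-SVP in the gas phase, in electronic energy, above the reactant at its lowest located minimum. Moving on to another name, the calculation gives an 11.2 kcal/mol barrier at M06-2X/6-311+G(d,p)//B3LYP-D3(BJ)/def2-SVP in the gas phase, in electronic energy, above the reactant at its lowest located minimum. The fourth entry is a 7.9 kcal/mol barrier at PBE0-D3(BJ)/def2-TZVP//B3LYP-D3(BJ)/def2-SVP in the gas phase, in electronic energy, above the reactant at its lowest located minimum. The list closes with an 11.0 kcal/mol barrier at ωB97M-V/def2-TZVP//B3LYP-D3(BJ)/def2-SVP in the gas phase, in electronic energy, above the reactant at its lowest located minimum.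

Now the reaction energies, in the same order. The reference is a -17.3 kcal/mol reaction energy at B3LYP-D3(BJ)/def2-SVP in the gas phase, in electronic energy, between the reactant and the product, each at its lowest located minimum. The single points open with a -18.1 kcal/mol reaction energy at B3LYP/6-31G(d)//B3LYP-D3(BJ)/def2-SVP in the gas phase, in electronic energy, between the reactant and the product, each at its lowest located minimum. Next comes a -17.0 kcal/mol reaction energy at B3LYP/def2-SVP//B3LYP-D3(BJ)/def2-SVP in the gas phase, in electronic energy, between the reactant and the product, each at its lowest located minimum. The third single point gives a -19.6 kcal/mol reaction energy at M06-2X/6-311+G(d,p)//B3LYP-D3(BJ)/def2-SVP in the gas phase, in electronic energy, between the reactant and the product, each at its lowest located minimum. The fourth entry is a -16.8 kcal/mol reaction energy at PBE0-D3(BJ)/def2-TZVP//B3LYP-D3(BJ)/def2-SVP in the gas phase, in electronic energy, between the reactant and the product, each at its lowest located minimum. The list closes with a -21.1 kcal/mol reaction energy at ωB97M-V/def2-TZVP//B3LYP-D3(BJ)/def2-SVP in the gas phase, in electronic energy, between the reactant and the product, each at its lowest located minimum.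

That leaves the second question, taken level by level. For the opening single point, from B3LYP-D3(BJ)/def2-SVP to B3LYP/6-31G(d)//B3LYP-D3(BJ)/def2-SVP the barrier, counted from the reactant at its lowest located minimum, moves by 0.9 kcal/mol: the two values count as about the same; both barriers are in electronic energy in the gas phase. For the next one, from B3LYP-D3(BJ)/def2-SVP to B3LYP/def2-SVP//B3LYP-D3(BJ)/def2-SVP the barrier, counted from the reactant at its lowest located minimum, moves by 0.7 kcal/mol: the two values count as about the same; both barriers are in electronic energy in the gas phase. With the third, from B3LYP-D3(BJ)/def2-SVP to M06-2X/6-311+G(d,p)//B3LYP-D3(BJ)/def2-SVP the barrier, counted from the reactant at its lowest located minimum, rises by 3.4 kcal/mol; both barriers are in electronic energy in the gas phase. With the fourth, from B3LYP-D3(BJ)/def2-SVP to PBE0-D3(BJ)/def2-TZVP//B3LYP-D3(BJ)/def2-SVP the barrier, counted from the reactant at its lowest located minimum, moves by 0.1 kcal/mol: the two values count as about the same; both barriers are in electronic energy in the gas phase. And for the closing entry, from B3LYP-D3(BJ)/def2-SVP to ωB97M-V/def2-TZVP//B3LYP-D3(BJ)/def2-SVP the barrier, counted from the reactant at its lowest located minimum, rises by 3.2 kcal/mol; both barriers are in electronic energy in the gas phase.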